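The bonds to make in `Br[C:4]#[N+:3][O-:8].CC(=O)N(C)[C:1](C)=[CH2:9]>>CC(=O)N(C)[C@:1]1(C)[O:8][N:3]=[C:4](Br)[CH2:9]1` are C4-C9 and O8-C1. Nothing is drawn as breaking. C9-C1 drops to a single bond, and C4-N3 is drawn triple on the left and double on the right. Reading the partners: bromine sits on C4, N3 carries the positive formal charge and O8 the negative one. On the other side C9 is a methylene end, and C1 bears a methyl group and an amide nitrogen, which itself carries a methyl and an acetyl group. On the right both formal charges are gone. C1, O8, N3, C4 and C9 are now joined in sequence and back to C1, so a ring of five atoms closes, with bromine still on C4.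

As drawn, from left to right, this step is a 1,3-dipolar cycloaddition of a nitrile oxide to an alkene.

Some questions for later me. What number is "the barrier" of this one saddle point? How far does it move from one kind of energy to the next? And how far does it move with the level, on fixed geometries?

Start with the convention: unless something else is named, barriers are counted from the separated molecules and given in electronic energy, in the gas phase, at ωB97M-V/def2-TZVP//B3LYP-D3(BJ)/def2-SVP. On that footing the calculation gives a 10.5 kcal/mol barrier above the separated molecules, in electronic energy at ωB97M-V/def2-TZVP//B3LYP-D3(BJ)/def2-SVP in the gas phase.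

Now walk through the kinds of energy. Zero-point energy comes next, and the step shows an 11.6 kcal/mol barrier above the separated molecules, in electronic energy with zero-point energy at ωB97M-V/def2-TZVP//B3LYP-D3(BJ)/def2-SVP in the gas phase. As a reference point on the geometry's own level, going from electronic energy to electronic energy with zero-point energy at B3LYP-D3(BJ)/def2-SVP in the gas phase raises the barrier, counted from the separated molecules, by 1.1 kcal/mol. Enthalpy is the next stop, with a 10.8 kcal/mol barrier above the separated molecules, in enthalpy at ωB97M-V/def2-TZVP//B3LYP-D3(BJ)/def2-SVP in the gas phase. Beside it, going from electronic energy to enthalpy at B3LYP-D3(BJ)/def2-SVP in the gas phase moves the barrier, counted from the separated molecules, by 0.3 kcal/mol: the two values count as about the same.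

Free energy follows, and the harmonic treatment yields a 23.6 kcal/mol barrier above the separated molecules, in free energy (harmonic, 1 atm) at ωB97M-V/def2-TZVP//B3LYP-D3(BJ)/def2-SVP in the gas phase. On the geometry's own level, going from electronic energy to free energy (harmonic, 1 atm) at B3LYP-D3(BJ)/def2-SVP in the gas phase raises the barrier, counted from the separated molecules, by 13.1 kcal/mol. Treating the low modes after Grimme, the step has a 24.0 kcal/mol barrier above the separated molecules, in free energy (low modes after Grimme, 1 atm) at ωB97M-V/def2-TZVP//B3LYP-D3(BJ)/def2-SVP in the gas phase.

One definition to keep: the standard state is the concentration assigned to every species when a free energy is quoted. Switching it, the harmonic treatment gives a 21.7 kcal/mol barrier above the separated molecules, in free energy (harmonic, 1 M) at ωB97M-V/def2-TZVP//B3LYP-D3(BJ)/def2-SVP in the gas phase. The Grimme treatment on that same standard state gives a 22.1 kcal/mol barrier above the separated molecules, in free energy (low modes after Grimme, 1 M) at ωB97M-V/def2-TZVP//B3LYP-D3(BJ)/def2-SVP in the gas phase. For the geometry's own level, the two matching shifts are separate notes: going from electronic energy to free energy (harmonic, 1 M) at B3LYP-D3(BJ)/def2-SVP in the gas phase raises the barrier, counted from the separated molecules, by 11.2 kcal/mol. Likewise, going from electronic energy to free energy (low modes after Grimme, 1 M) at B3LYP-D3(BJ)/def2-SVP in the gas phase raises the barrier, counted from the separated molecules, by 11.6 kcal/mol.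

Now hold the structures still and change the level. Keeping the structures of the saddle point and of the minima on both sides as B3LYP-D3(BJ)/def2-SVP gave them, the barrier in electronic energy above the separated molecules in the gas phase is 4.5 kcal/mol at B3LYP-D3(BJ)/def2-SVP, 6.8 kcal/mol at B3LYP-D3(BJ)/def2-TZVP, 12.3 kcal/mol at M06-2X/def2-TZVP, 7.4 kcal/mol at PBE0-D3(BJ)/def2-TZVP and 10.5 kcal/mol at ωB97M-V/def2-TZVP. Each of these can be set against the starting level in turn. Taking the basis step alone, set against B3LYP-D3(BJ)/def2-SVP, B3LYP-D3(BJ)/def2-TZVP//B3LYP-D3(BJ)/def2-SVP raises the barrier, counted from the separated molecules, by 2.3 kcal/mol; both barriers are in electronic energy in the gas phase. Then, for the second functional, set against B3LYP-D3(BJ)/def2-SVP, PBE0-D3(BJ)/def2-TZVP//B3LYP-D3(BJ)/def2-SVP raises the barrier, counted from the separated molecules, by 2.9 kcal/mol; both barriers are in electronic energy in the gas phase. And for the third, set against B3LYP-D3(BJ)/def2-SVP, M06-2X/def2-TZVP//B3LYP-D3(BJ)/def2-SVP raises the barrier, counted from the separated molecules, by 7.8 kcal/mol; both barriers are in electronic energy in the gas phase.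

Where does the step lead? The step has a reaction energy of -46.3 kcal/mol between the minima at the two ends of the path, in electronic energy at B3LYP-D3(BJ)/def2-SVP in the gas phase. The step also has a reaction energy of -55.7 kcal/mol between the minima at the two ends of the path, in electronic energy at ωB97M-V/def2-TZVP//B3LYP-D3(BJ)/def2-SVP in the gas phase.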